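On the alkene `COC[C:1](C(=O)OC)=[CH2:3]`, C1 carries a methoxymethyl group and a methyl ester group, and C3 is a methylene end with two hydrogens. On `[CH:7]#[N+:4][NH-:9]`, C7 carries one hydrogen and is triply bonded to N4; N4 bears a formal positive charge; N9, singly bonded to N4, carries one hydrogen and a formal negative charge. These two molecules give `COC[C@:1]1(C(=O)OC)[NH:9][N:4]=[CH:7][CH2:3]1`. The step drawn here, read from left to right, is a 1,3-dipolar cycloaddition of a nitrile imine to an alkene.

The nitrile imine brings a chain of three atoms, C7, N4 and N9, and the alkene brings the two atoms C1 and C3. Both substituents of the alkene stand on C1, the carbon that meets N9, while C3, the unsubstituted end, meets C7. Two bonds form: C7-C3 and N9-C1. In the same step, C7-N4 drops to a double bond and C3-C1 drops to a single bond. N4-N9 is drawn as a single bond on both sides of the arrow. The formal charges on N4 and N9 are absent from the drawn product. Every atom of the two molecules stands in that product, and the ester group and the methoxymethyl group are drawn unchanged. At the transition state the ester carbonyl group is s-trans to the reacting double bond C3-C1, and the reacting atoms form a ring of five atoms.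

What is new in the product is a ring of five members, closed by C7-C3 and N9-C1, with the double bond C7-N4 inside it. C1 now bears four different substituents, the ester group, the methoxymethyl group, N9 and C3, and is drawn with a defined configuration; N9 keeps its hydrogen, C7 keeps its one hydrogen, and C3 is a ring methylene.

Both barriers are electronic energies in the gas phase, counted from the complex of the two partners, on geometries from B3LYP-D3(BJ)/def2-SVP. From the separated molecules this step's barrier at B3LYP-D3(BJ)/def2-SVP reads 0.2 kcal/mol; they first bind to a complex 3.8 kcal/mol below them, and from that complex the barriers here are counted. One caution: in a basis of this size each partner borrows the other's basis functions once the two are close, which lowers the complex and the transition state by a few kcal/mol against the separated molecules (basis-set superposition). +0.8 kcal/mol: by so much this step's barrier moves from B3LYP-D3(BJ)/def2-SVP, 4.0 kcal/mol, to B3LYP-D3(BJ)/def2-TZVP, 4.8 kcal/mol. Among the 285 steps of its class computed alike the median move is +0.7 kcal/mol; between +0.1 kcal/mol and +1.5 kcal/mol lie eight of ten: this step lies inside that span. A next step of this class computed alike: its barrier at B3LYP-D3(BJ)/def2-SVP plus the class's median, give or take 0.8 kcal/mol, is what to expect at B3LYP-D3(BJ)/def2-TZVP: it held in eight of ten or more of these steps. For this step too the sum came within the allowance: 4.7 kcal/mol, 0.1 kcal/mol from its barrier at B3LYP-D3(BJ)/def2-TZVP; with nothing added the two barriers lie 0.8 kcal/mol apart; this step is one of the 285 steps counted.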